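Question: in the step drawn below, which atoms become bonded, which bonds are altered, and what stands at the reacting atoms?

Answer: in `C[C:7](C#N)=[N+:6]=[N-:8].COC(=O)[C:4]#[N:5]>>COC(=O)[C:4]1=[N:5][N:8]=[N:6][C@@:7]1(C)C#N`, a methyl group and a cyano group sit on C7, which is joined to N6 of the diazo unit, and a methyl ester group sits on C4, the carbon of the nitrile.

The step drawn here, read from left to right, is a 1,3-dipolar cycloaddition of a diazo compound to a nitrile.

The left side holds two molecules. `C[C:7](C#N)=[N+:6]=[N-:8]` is the diazo compound: C7 is double-bonded to N6, N6 bears a formal positive charge, and the terminal atom N8 bears a formal negative charge. `COC(=O)[C:4]#[N:5]` is the nitrile, with C4 triple-bonded to the terminal atom N5. The right side holds one molecule, `COC(=O)[C:4]1=[N:5][N:8]=[N:6][C@@:7]1(C)C#N`, with a five-membered ring of two carbons and three nitrogens. Two bonds form: C7-C4 joins the diazo carbon to the nitrile carbon, and N8-N5 joins the two terminal nitrogens. No bond is gone from the drawing: C7-N6 drops to a single bond, and C4-N5, triple on the left, stands double on the right. N6 and N8 carry no formal charge in the product. C7 has four different neighbours there and is drawn with one defined configuration.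

Both levels are run on one set of geometries, from B3LYP-D3(BJ)/def2-SVP; the comparison is of electronic energies in the gas phase; each reaction energy is taken between the separate, relaxed molecules of the two sides. For this step the calculation gives a reaction energy of -8.2 kcal/mol at B3LYP-D3(BJ)/def2-SVP and of -4.6 kcal/mol at B3LYP-D3(BJ)/def2-TZVP, a shift of +3.6 kcal/mol. Among the 63 steps counted for this class, the shift has its median at +4.6 kcal/mol; +3.6 kcal/mol to +6.5 kcal/mol holds eight of ten; this step is among those counted and lies at the lower end of that span. On a further step of the class, add 4.6 kcal/mol to its reaction energy at B3LYP-D3(BJ)/def2-SVP to estimate the one at B3LYP-D3(BJ)/def2-TZVP, allowing 1.9 kcal/mol, as far as that span reaches from the median; it is the shift's spread that the margin measures: how near either level comes to the true value is another matter. For this step the rule yields -8.2 kcal/mol plus 4.6 kcal/mol, that is -3.6 kcal/mol, where B3LYP-D3(BJ)/def2-TZVP gives -4.6 kcal/mol; the two values lie 1.0 kcal/mol apart, inside the margin. For steps of this kind the more reliable ωB97M-V/def2-TZVP puts the reaction energy about 8 kcal/mol lower than B3LYP-D3(BJ)/def2-TZVP does, which would make it about -13 kcal/mol for this step.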